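The question is how high the barrier of the step `C[N+:6](=[CH2:7])[N-:1]C(=O)C(F)(F)F.COC[CH:4]=[CH2:3]>>COC[C@H:4]1[N:1](C(=O)C(F)(F)F)[N:6](C)[CH2:7][CH2:3]1` stands and what its transition state looks like. The forecaster saw these structures, the bonds that change, the level and the medium, and it saw no number of the calculation.

The step drawn here, read from left to right, is a 1,3-dipolar cycloaddition of an azomethine imine to an alkene. Partner A is `[CH2:7]=[N+:6](C)[N-:1]C(=O)C(F)(F)F`, which bears N1, N6 and C7, and partner B is `[CH2:3]=[CH:4]COC`, which bears C3 and C4. In the drawing, N6 carries a formal positive charge, a methyl group and a double bond to C7. N1 carries a formal negative charge and the trifluoroacetyl group. C3 is the terminal carbon of the alkene, and C4 bears the methoxymethyl group. The new bonds are C7-C3 and N1-C4, while C7-N6 and C3-C4 each drop to a single bond.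

The forecaster reasoned that the trifluoroacetyl group would pull charge from the N1 end. It reasoned that partner A would be electron-poor and that C7 would be its most reactive end. It thought that the ether oxygen would donate weakly through the chain and leave C3 as the nucleophilic site, but it was mistaken about the donation: that oxygen is separated from the alkene by a saturated carbon and withdraws inductively. The forecaster expected a visibly uneven transition state, with N1-C4 clearly longer than C7-C3. For the barrier, the forecaster reasoned that the acyl group would stabilise partner A. It assumed that the alkene would offer no strong polarisation, and it expected the addition to be demanding for these reasons. It reasoned that two sigma bonds would form at the expense of two pi bonds. It expected an early transition state because the step should be strongly exothermic. Both new bonds should still be long there, and the ring should be far from closed.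

The optimised saddle point has a single imaginary frequency of 336i cm-1, and along the path the bonds change in one stage. Of the stretching of the two forming bonds in the imaginary mode, C7-C3 makes up 79%. On the carbon side the structure has C7-C3 at 2.14 Å at the transition state. The forecast of 2.15 Å for C7-C3 is 0.01 Å longer than the calculated value and counts as a hit. On the nitrogen side the geometry shows N1-C4 at 2.38 Å. The forecast of 2.45 Å for N1-C4 is 0.07 Å longer than the calculated value and counts as a hit. The finished ring has C7-C3 at 1.53 Å at the product end of the path and N1-C4 at 1.49 Å.

How far have the bonds come? By bond order is meant the Wiberg bond order in the IAO basis, by charge the IAO charge, at B3LYP-D3(BJ)/def2-SVP. Back at the saddle point, the forming bonds have a C7-C3 bond order of 0.40 at the transition state and an N1-C4 bond order of 0.23. The two bonds drawn double in the partners stand at a C7-N6 bond order of 1.40 and a C3-C4 bond order of 1.55. C7-C3 has made 40% of its change in bond order, and N1-C4 has made 24% of its change in bond order. On average the two forming bonds stand at 32% of their change in bond order. The blind forecast that the transition state would be early holds: this is an early transition state.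

Next come the orbitals and the flow of charge between the partners. Of the two frontier pairings, the gap from the HOMO of partner B to the LUMO of partner A at B3LYP-D3(BJ)/def2-SVP, 4.5 eV, is smaller than the gap from the HOMO of partner A to the LUMO of partner B at B3LYP-D3(BJ)/def2-SVP, 7.2 eV. At the saddle point, partner A has taken up 0.08 e of charge at the transition state, and partner B has given up 0.08 e of charge at the transition state.

The energies remain. Here the level is PBE0-D3(BJ)/def2-TZVP//B3LYP-D3(BJ)/def2-SVP in the gas phase, energies are told in electronic energy and a barrier is measured from the complex of the two partners, save where something else is named. This step's numbers are for its endo transition state. Reaching the saddle-point shapes has a price on each side: the electronic distortion energy of partner A at B3LYP-D3(BJ)/def2-SVP in the gas phase, 15.8 kcal/mol, is larger than that of partner B, 8.7 kcal/mol. Against that price stands an electronic interaction energy of -24.0 kcal/mol between the two distorted partners at the transition state at B3LYP-D3(BJ)/def2-SVP in the gas phase. The step as a whole comes with a -41.0 kcal/mol reaction energy at PBE0-D3(BJ)/def2-TZVP//B3LYP-D3(BJ)/def2-SVP in the gas phase, in electronic energy, between the minima at the two ends of the path. The calculation assigns the step a barrier of 9.3 kcal/mol at PBE0-D3(BJ)/def2-TZVP//B3LYP-D3(BJ)/def2-SVP in the gas phase, in electronic energy, above the complex of the two partners. The blind forecast of 17.0 kcal/mol for the barrier in electronic energy above the complex of the two partners at PBE0-D3(BJ)/def2-TZVP//B3LYP-D3(BJ)/def2-SVP in the gas phase lies 7.7 kcal/mol over the calculated value.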